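`N/[C:7]([C:1](=O)O)=[CH:2]/[O:9]O`

Reading the drawing, C7 bears an amino group and, through C1, a carboxylic acid group, while its double-bond partner C2 bears one hydrogen and a hydroperoxy group attached by O9: `N/[C:7]([C:1](=O)O)=[CH:2]/[O:9]O>>O=[C:1](O)[O:9]O.N[C:7]#[CH:2]`. The class of this step gathers steps that start from one molecule, drawn from a public data set and recomputed alike, in each of which, as here, a carbon-oxygen bond forms, a carbon-carbon bond breaks, a carbon-oxygen bond breaks and a carbon-carbon double bond becomes a triple bond. In the steps of one class the same bonds change and the same ones share an atom; the members have at most 10 non-hydrogen atoms. The reactant is a single open-chain molecule, and two molecules leave the step. The drawn double bond holds C1 and O9 on the same side, with the amino group across from O9. C1 is the carboxyl carbon and O9 the inner oxygen of the peroxide unit, the one bonded to C2. C1-O9 forms, a new bond between atoms separated by C7 and C2 in the reactant. C1-C7 breaks, which takes the carboxyl carbon off the alkene, and C2-O9 breaks, which takes the peroxide oxygen off the other alkene carbon. At the transition state C1, C7, C2 and O9 make up a ring of four atoms. The products are `O=[C:1](O)[O:9]O`, in which the carboxyl carbon now bears the peroxide chain through O9 in place of C7, and `[CH:2]#[C:7]N`, in which C7 bears the amino group and C2 its hydrogen across the new triple bond. Both barriers are electronic energies in the gas phase, counted from the minimum at the reactant end of the path, on geometries from B3LYP-D3(BJ)/def2-SVP. At B3LYP-D3(BJ)/def2-SVP this step's barrier is 82.3 kcal/mol, at ωB97M-V/def2-TZVP 80.7 kcal/mol: a move by -1.6 kcal/mol. Of its class 87 steps are computed alike: for them that move has a median of +0.3 kcal/mol, and eight of ten lie between -4.0 kcal/mol and +4.1 kcal/mol: this step lies inside that span. In the median the class hardly moves, by +0.3 kcal/mol: what matters is the allowance; the barrier at ωB97M-V/def2-TZVP of a next step computed alike is estimated by its barrier at B3LYP-D3(BJ)/def2-SVP with the class's median added, give or take 4.3 kcal/mol: eight of ten or more of the counted steps lay inside. On this step itself the barrier at B3LYP-D3(BJ)/def2-SVP lies 1.6 kcal/mol from the one at ωB97M-V/def2-TZVP; the median added brings it to 82.6 kcal/mol, 1.9 kcal/mol away: within the allowance; for this one step adding the median widens the miss. The 87 steps counted include this step.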